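Notes to self on `C=[C:2](/[C:8](C)=[NH+:3]\[CH2-:1])[CH3:9]>>C=[C:2]=[C:8](C)[NH:3][CH2:1][CH3:9]`. Start with the groups. In the reactant `C=[C:2]([CH3:9])/[C:8](C)=[NH+:3]\[CH2-:1]`, the nitrogen N3 carries a hydrogen and a formal positive charge, and it is bonded to C1, a methylene carbon with a formal negative charge. N3 is drawn double-bonded to C8, which bears a methyl group of its own. C8 is single-bonded to C2. C2 holds the methyl carbon C9 and is double-bonded to a terminal methylene.

In the product `C=[C:2]=[C:8](C)[NH:3][CH2:1][CH3:9]`, the methyl group has changed its place. C9-C2 breaks and C1-C9 forms, so C1 and C9 now make up an ethyl group on N3. C2 is left with two double bonds, one to the terminal methylene and one to C8, where C8-C2 rises to a double bond and N3-C8 drops to a single bond. N3 is neutral and still has its hydrogen. The formal charges on N3 and C1 are gone. One carbon-carbon bond is made, one carbon-carbon bond is given up, and the whole change is written as one step.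

The saddle point and the minima on both sides were optimised at B3LYP-D3(BJ)/def2-SVP; every other level is a single point on those structures. On conventions: what follows is electronic energy at B3LYP-D3(BJ)/def2-SVP in the gas phase wherever nothing else is named, with each barrier counted from the minimum at the reactant end of the path.

Questions for this step. How high is the barrier for moving a methyl group from C2 to C1? By how much does that number differ when the energy is taken at another level? Which way does each shift go?

The shifts come before the barriers. For the M06-2X level, in electronic energy in the gas phase, the change from B3LYP-D3(BJ)/def2-SVP to M06-2X/def2-TZVP//B3LYP-D3(BJ)/def2-SVP lowers the barrier, counted from the minimum at the reactant end of the path, by 1.3 kcal/mol. For the ωB97M-V level, in electronic energy in the gas phase, the change from B3LYP-D3(BJ)/def2-SVP to ωB97M-V/def2-TZVP//B3LYP-D3(BJ)/def2-SVP lowers the barrier, counted from the minimum at the reactant end of the path, by 3.5 kcal/mol.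

Now the barriers, same order of levels. At the geometry's own level the methyl shift has a 55.1 kcal/mol barrier in electronic energy above the minimum at the reactant end of the path at B3LYP-D3(BJ)/def2-SVP in the gas phase. The next single point yields a 53.8 kcal/mol barrier in electronic energy above the minimum at the reactant end of the path at M06-2X/def2-TZVP//B3LYP-D3(BJ)/def2-SVP in the gas phase. The remaining single point comes out as a 51.7 kcal/mol barrier in electronic energy above the minimum at the reactant end of the path at ωB97M-V/def2-TZVP//B3LYP-D3(BJ)/def2-SVP in the gas phase.

Reaction energies, kept apart from the barriers. What does the step return once the ethyl group is in place? The optimised minima give a -11.3 kcal/mol reaction energy in electronic energy between the minima at the two ends of the path at B3LYP-D3(BJ)/def2-SVP in the gas phase. Then comes a -16.6 kcal/mol reaction energy in electronic energy between the minima at the two ends of the path at M06-2X/def2-TZVP//B3LYP-D3(BJ)/def2-SVP in the gas phase. The entry after that is a -18.8 kcal/mol reaction energy in electronic energy between the minima at the two ends of the path at ωB97M-V/def2-TZVP//B3LYP-D3(BJ)/def2-SVP in the gas phase.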